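Read as drawn, the reaction runs `C1COC([c:9]2[n:1][n:2][cH:5][n:6][n:8]2)O1.C[C:4]#[CH:7]>>C[C:4]1=[CH:7][C@@H:5]2[N:2]=[N:1][C@@:9]1(C1OCCO1)[N:8]=[N:6]2`. The azine `[cH:5]1[n:2][n:1][c:9](C2OCCO2)[n:8][n:6]1` is a six-membered ring of four nitrogen and two carbon atoms. C9, one of its two ring carbons, carries a five-membered ring with two oxygen atoms, attached through the carbon that stands between those oxygens. C5, the opposite ring carbon, carries a hydrogen. In the alkyne `[CH:7]#[C:4]C`, C4 carries a methyl group and C7 a hydrogen. The new bonds C5-C7 and C9-C4 join these four atoms. C7-C4 is a triple bond in the alkyne and a double bond in the product. C5-N2, C5-N6, N1-C9 and N8-C9 drop to single bonds, while N2-N1 and N6-N8 rise to double bonds. The step drawn here, read from left to right, is a Diels-Alder reaction of an azine with an alkyne.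

How high is the barrier of this step, and what does that one number stand for? Which kind of energy is meant, and from which starting point is it counted? In what follows, energies are given in electronic energy at ωB97M-V/def2-TZVP//B3LYP-D3(BJ)/def2-SVP in the gas phase and a barrier is counted from the separated molecules, unless something else is named. The calculation gives a 17.7 kcal/mol barrier at ωB97M-V/def2-TZVP//B3LYP-D3(BJ)/def2-SVP in the gas phase, in electronic energy, above the separated molecules.

The kinds of energy can now be taken in turn. With zero-point energy included, the saddle point stands at a 19.1 kcal/mol barrier at ωB97M-V/def2-TZVP//B3LYP-D3(BJ)/def2-SVP in the gas phase, in electronic energy with zero-point energy, above the separated molecules. At B3LYP-D3(BJ)/def2-SVP in the gas phase, electronic energy with zero-point energy in place of electronic energy raises the barrier, counted from the separated molecules, by 1.4 kcal/mol.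

The enthalpy of activation is the difference in enthalpy between the transition state and the reactants, which includes the zero-point energy, the thermal energy and the pressure-volume term.

Enthalpy comes to an 18.1 kcal/mol barrier at ωB97M-V/def2-TZVP//B3LYP-D3(BJ)/def2-SVP in the gas phase, in enthalpy, above the separated molecules. At B3LYP-D3(BJ)/def2-SVP in the gas phase, enthalpy in place of electronic energy moves the barrier, counted from the separated molecules, by 0.4 kcal/mol: the two values count as about the same. The next kind is free energy, which stands at a 32.0 kcal/mol barrier at ωB97M-V/def2-TZVP//B3LYP-D3(BJ)/def2-SVP in the gas phase, in free energy (harmonic, 1 atm), above the separated molecules. At B3LYP-D3(BJ)/def2-SVP in the gas phase, free energy (harmonic, 1 atm) in place of electronic energy raises the barrier, counted from the separated molecules, by 14.3 kcal/mol. A different treatment of the low modes gives a 31.7 kcal/mol barrier at ωB97M-V/def2-TZVP//B3LYP-D3(BJ)/def2-SVP in the gas phase, in free energy (low modes after Grimme, 1 atm), above the separated molecules. At B3LYP-D3(BJ)/def2-SVP in the gas phase, free energy (low modes after Grimme, 1 atm) in place of electronic energy raises the barrier, counted from the separated molecules, by 14.0 kcal/mol. What happens when the standard state changes? The harmonic treatment then gives a 30.1 kcal/mol barrier at ωB97M-V/def2-TZVP//B3LYP-D3(BJ)/def2-SVP in the gas phase, in free energy (harmonic, 1 M), above the separated molecules. With the low modes treated after Grimme, the value is a 29.8 kcal/mol barrier at ωB97M-V/def2-TZVP//B3LYP-D3(BJ)/def2-SVP in the gas phase, in free energy (low modes after Grimme, 1 M), above the separated molecules.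

All of these values start from the separated molecules. The two partners also form a complex, and that minimum at the reactant end of the path is a starting point of its own. Counted from there, the calculation has a 23.9 kcal/mol barrier at ωB97M-V/def2-TZVP//B3LYP-D3(BJ)/def2-SVP in the gas phase, in electronic energy, above the complex of the two partners. For free energy, the same starting point gives a 26.1 kcal/mol barrier at ωB97M-V/def2-TZVP//B3LYP-D3(BJ)/def2-SVP in the gas phase, in free energy (low modes after Grimme, 1 atm), above the complex of the two partners. The distance between the two starting points can also be stated directly. Counted from the complex of the two partners the barrier in electronic energy at B3LYP-D3(BJ)/def2-SVP in the gas phase is 8.4 kcal/mol higher than counted from the separated molecules. Keep basis-set superposition in mind: with a double-zeta basis, partners that sit close use each other's basis functions, so the complex and the saddle point both come out a few kcal/mol too low relative to the separated molecules.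

Where does the step lead? The step has a -32.8 kcal/mol reaction energy at B3LYP-D3(BJ)/def2-SVP in the gas phase, in electronic energy, between the minima at the two ends of the path. The step shows a -34.2 kcal/mol reaction energy at ωB97M-V/def2-TZVP//B3LYP-D3(BJ)/def2-SVP in the gas phase, in electronic energy, between the minima at the two ends of the path.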